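Read from the drawn structures, the two partners are `Br[C:8]#[N+:9][O-:6]` and `CO[C:5]1=[CH:2]CCCC1=O`. In the first, C8 carries the bromine atom and is joined to N9, which bears the formal positive charge; O6, at the other end, bears the negative one. In the second, a six-membered carbocycle holds the C5-C2 double bond. C5 carries the methoxy group and sits next to the ring carbonyl carbon, while C2 carries one hydrogen and is flanked by a methylene group. The product `CO[C@:5]12C(=O)CCC[C@H:2]1[O:6][N:9]=[C:8]2Br` shows what must happen. C8-C5 forms and O6-C2 forms. C8-N9 drops to a double bond, and C5-C2 drops to a single bond. Both C5 and C2 become stereocentres at the junction of the two rings of the product. At the saddle point the reacting atoms form a ring of five atoms.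

The saddle point and the minima on both sides of it were optimised at B3LYP-D3(BJ)/def2-SVP, and every other level treated below is a single point on those structures. Two questions are open. How high is the barrier at each level? How far does each value differ from that of the geometry's own level?

On convention, the level is B3LYP-D3(BJ)/def2-SVP in the gas phase and the energies are given in electronic energy, unless something else is named; a barrier is counted from the separated molecules. With regard to the first question, keeping the structures of the saddle point and of the minima on both sides as B3LYP-D3(BJ)/def2-SVP gave them, the barrier in electronic energy above the separated molecules in the gas phase is 7.0 kcal/mol at B3LYP-D3(BJ)/def2-SVP, 13.7 kcal/mol at B3LYP/6-31G(d), 3.7 kcal/mol at B3LYP-D3(BJ)/6-31G(d), 16.0 kcal/mol at M06-2X/def2-TZVP, 10.3 kcal/mol at PBE0-D3(BJ)/def2-TZVP and 12.7 kcal/mol at ωB97X-D/def2-SVP.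

The reaction energies form a separate set. The geometry's own level yields a reaction energy in electronic energy between the separate, relaxed molecules of the two sides at B3LYP-D3(BJ)/def2-SVP in the gas phase that comes to -40.5 kcal/mol. The next level in the series returns a reaction energy in electronic energy between the separate, relaxed molecules of the two sides at B3LYP/6-31G(d)//B3LYP-D3(BJ)/def2-SVP in the gas phase that comes to -36.7 kcal/mol. With the dispersion term included, the result is a reaction energy in electronic energy between the separate, relaxed molecules of the two sides at B3LYP-D3(BJ)/6-31G(d)//B3LYP-D3(BJ)/def2-SVP in the gas phase that comes to -46.3 kcal/mol. Then comes a reaction energy in electronic energy between the separate, relaxed molecules of the two sides at M06-2X/def2-TZVP//B3LYP-D3(BJ)/def2-SVP in the gas phase that comes to -44.0 kcal/mol. The fifth entry is a reaction energy in electronic energy between the separate, relaxed molecules of the two sides at PBE0-D3(BJ)/def2-TZVP//B3LYP-D3(BJ)/def2-SVP in the gas phase that comes to -43.6 kcal/mol. The series closes with a reaction energy in electronic energy between the separate, relaxed molecules of the two sides at ωB97X-D/def2-SVP//B3LYP-D3(BJ)/def2-SVP in the gas phase that comes to -46.1 kcal/mol.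

The shifts in the barrier against the geometry's own level come in the same order. In electronic energy in the gas phase, the change from B3LYP-D3(BJ)/def2-SVP to B3LYP/6-31G(d)//B3LYP-D3(BJ)/def2-SVP raises the barrier, counted from the separated molecules, by 6.7 kcal/mol. In electronic energy in the gas phase, the change from B3LYP-D3(BJ)/def2-SVP to B3LYP-D3(BJ)/6-31G(d)//B3LYP-D3(BJ)/def2-SVP lowers the barrier, counted from the separated molecules, by 3.3 kcal/mol. In electronic energy in the gas phase, the change from B3LYP-D3(BJ)/def2-SVP to M06-2X/def2-TZVP//B3LYP-D3(BJ)/def2-SVP raises the barrier, counted from the separated molecules, by 9.0 kcal/mol. In electronic energy in the gas phase, the change from B3LYP-D3(BJ)/def2-SVP to PBE0-D3(BJ)/def2-TZVP//B3LYP-D3(BJ)/def2-SVP raises the barrier, counted from the separated molecules, by 3.3 kcal/mol. In electronic energy in the gas phase, the change from B3LYP-D3(BJ)/def2-SVP to ωB97X-D/def2-SVP//B3LYP-D3(BJ)/def2-SVP raises the barrier, counted from the separated molecules, by 5.7 kcal/mol.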